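`[H]/[N:6]=[CH:8]/C(C)[C:4](O)([C:2]#C)[OH:1]`

On C4 of the reactant sit two hydroxyl groups and an ethynyl group, and one carbon bearing a methyl group and a hydrogen separates C4 from the imine carbon C8: `[H]/[N:6]=[CH:8]/C(C)[C:4](O)([C:2]#C)[OH:1]>>C#[C:2][CH:8](C(C)[C:4](O)=[O:1])[NH2:6]`. The imine nitrogen N6 carries one hydrogen, and C8 carries one hydrogen as well. Steps of two public data sets, computed anew, with the same pattern of forming, breaking and order-changing bonds between the same elements make up its class.

O1 is one of the two hydroxyl oxygens on C4, and H1 is its hydrogen; the other hydroxyl group stands unlabelled on C4 on both sides of the reaction as drawn. C2 is the inner carbon of the ethynyl group, the one bonded to C4, and the terminal carbon beyond it keeps its hydrogen and its triple bond to C2. The chain carbon between C4 and C8 bears the methyl group, and no bond at it stands among the changes. As drawn, the reactant holds no ring.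

Two bonds break: C4-C2, which ties the ethynyl group to the diol carbon, and O1-H1. Two bonds form: C8-C2 and N6-H1. The ethynyl group thus passes from C4 to C8, and H1 passes from O1 to N6. C4-O1 rises to a double bond, and C8-N6 drops to a single bond. At the saddle point the reacting atoms form a ring of six atoms, in the sequence C4, O1, H1, N6, C8, C2.

The product is a carboxylic acid: C4 now bears the carbonyl oxygen O1 and the hydroxyl group, and C8 bears the ethynyl group and an amino group built on N6.

Gas phase, electronic energies, barriers from the minimum at the reactant end of the path; the geometries come from B3LYP-D3(BJ)/def2-SVP. -0.3 kcal/mol: by so much this step's barrier moves from B3LYP/def2-SVP, 41.8 kcal/mol, to B3LYP-D3(BJ)/def2-SVP, 41.5 kcal/mol. Among the 31 steps of its class computed alike the median move is -0.7 kcal/mol; between -1.4 kcal/mol and +0.1 kcal/mol lie eight of ten: this step lies inside that span. What to allow for on a next step of this class computed alike: 0.8 kcal/mol around the barrier at B3LYP/def2-SVP with the class's median added, as in eight of ten or more of these steps. On this step itself 41.8 kcal/mol with the median added gives 41.1 kcal/mol, 0.4 kcal/mol from the 41.5 kcal/mol at B3LYP-D3(BJ)/def2-SVP: within that allowance; without the median added the miss is 0.3 kcal/mol; this step is itself among the 31 steps counted.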